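How high is the barrier of this step, how long are the two forming bonds at the transition state, and where on the path does that transition state stand? The forecaster could see the structures, the bonds that change, the level and the medium; it had no number of the calculation to go on. The drawn structures are the place to start.

As drawn, from left to right, this step is a 1,3-dipolar cycloaddition of a diazo compound to an alkyne.

Partner A is `COC(=O)[C:4](C#N)=[N+:9]=[N-:8]`, which bears C4, N8 and N9, and partner B is `C[C:3]#[C:1]C=O`, which bears C1 and C3.

In partner A, C4 bears the ester group and the cyano group and is joined to N9, with N8 at the end of the chain. In partner B, a triple bond joins C1, which bears the aldehyde group, to C3, which bears the methyl group. C4-C1 forms and N8-C3 forms, so a ring of five atoms closes.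

The forecaster reasoned that the ester and cyano groups on C4 would make partner A strongly electron-poor. It reasoned that the aldehyde group on C1 would make partner B electron-poor as well. Two such partners should match poorly in their frontier orbitals, and the forecaster concluded that this mismatch would raise the barrier. The forecaster expected C4-C1 to be the more developed of the two forming bonds at the transition state. It mistakenly took that bond to join the two atoms with the largest frontier coefficients, though the alkyne's larger LUMO coefficient is on C3, not C1; it also noted that the bond should lead to the quaternary centre. N8-C3 was expected to stay clearly longer, since the terminal nitrogen of a doubly stabilised diazo compound should be a poor nucleophile toward a methyl-bearing alkyne carbon. The forecaster concluded that the barrier, a strongly exothermic product and two bonds still long should put the transition state neither clearly early nor clearly late, and that it would be central.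

Now the calculation. Along the path the bonds change in one stage. The energies come next: the level is ωB97M-V/def2-TZVP//B3LYP-D3(BJ)/def2-SVP in the gas phase and the energies are given in electronic energy, unless something else is named; a barrier is counted from the separated molecules. The calculation gives a barrier in electronic energy above the separated molecules at B3LYP-D3(BJ)/def2-SVP in the gas phase that comes to 14.5 kcal/mol. Taken apart at the saddle point, the electronic distortion energy of partner A at B3LYP-D3(BJ)/def2-SVP in the gas phase, 23.8 kcal/mol, is larger than that of partner B, 12.1 kcal/mol. The two partners then meet with an electronic interaction energy of -21.3 kcal/mol between the two distorted partners at the transition state at B3LYP-D3(BJ)/def2-SVP in the gas phase. The barrier to judge is a barrier in electronic energy above the separated molecules at ωB97M-V/def2-TZVP//B3LYP-D3(BJ)/def2-SVP in the gas phase that comes to 20.1 kcal/mol. The blind forecast of 21.0 kcal/mol for the barrier in electronic energy above the separated molecules at ωB97M-V/def2-TZVP//B3LYP-D3(BJ)/def2-SVP in the gas phase was 0.9 kcal/mol too high, which counts as a hit. The step closes with a reaction energy in electronic energy between the separate, relaxed molecules of the two sides at ωB97M-V/def2-TZVP//B3LYP-D3(BJ)/def2-SVP in the gas phase that comes to -44.3 kcal/mol.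

The geometry of the saddle point answers the second part of the question. The new carbon-carbon contact in the optimised structure is C4-C1 at 2.23 Å at the transition state. The forecast of 2.25 Å for C4-C1 was 0.02 Å too long, which counts as a hit. The new nitrogen-carbon contact is N8-C3 at 2.17 Å. The forecast of 2.55 Å for N8-C3 was 0.38 Å too long.

The third part asks how far the bonds have come. The bond orders are of Wiberg's kind, in the IAO basis and the charges are IAO charges, at B3LYP-D3(BJ)/def2-SVP. The bond order of C4-C1 at the transition state, 0.30, and that of N8-C3, 0.31, are about the same. The three remaining bonds of the reacting ring show a C4-N9 bond order of 1.18 at the transition state, a C1-C3 bond order of 2.34 and an N9-N8 bond order of 2.32. Partner A has given up 0.03 e of charge at the transition state, and partner B has taken up 0.03 e of charge at the transition state. In terms of progress, the two forming bonds have made 30% of their change in bond order on average at the transition state. The same structure has a synchronicity of 0.98 at the transition state. The blind forecast that the transition state would be central does not hold: the transition state is early.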